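`C[C:8](=[O:7])[O:6][CH2:9][CH2:1]OC=O`

Which bonds have to be made and broken here, and can you find H1-O7, H1-C1 and C9-O6 in the drawing? Here is the step: `C[C:8](=[O:7])[O:6][CH2:9][CH2:1]OC=O>>C[C:8]([OH:7])=[O:6].O=CO[CH:1]=[CH2:9]`. As drawn, from left to right, this step is an ester pyrolysis (syn elimination of an acid from a carboxylic or carbonic ester).

Start with the reactant, `C[C:8](=[O:7])[O:6][CH2:9][CH2:1]OC=O`. What is it? A two-carbon chain, C1 and C9, with an ester group on each end. C9 is a methylene carbon and carries O6, the single-bonded oxygen of an acetate group; in that group C8 holds a methyl group, O6 and the carbonyl oxygen O7. C1 carries H1, the hydrogen you need to watch, and the oxygen of a formate group.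

So which atoms react? Look at the acetate group and the two chain carbons. One bond forms, H1-O7: the carbonyl oxygen takes up the hydrogen from C1. Two bonds break. H1-C1 is lost at one chain carbon, and C9-O6 is lost at the other. Three bonds then change their order. C1-C9 rises to a double bond. O6-C8 rises to a double bond. C8-O7 drops to a single bond. And the formate group? It stays on C1, and none of its bonds changes. At the saddle point the reacting atoms H1, O7, C8, O6, C9 and C1 form a ring of six atoms.

What comes out? Two molecules: acetic acid, `C[C:8](=[O:6])[OH:7]`, whose O7 now bears the former H1, and vinyl formate, `[CH2:9]=[CH:1]OC=O`, an alkene with the formate group on C1.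

Counted from the reactant at its lowest located minimum: electronic energies, gas phase, geometries from B3LYP-D3(BJ)/def2-SVP throughout. Between M06-2X/def2-TZVP and ωB97M-V/def2-TZVP this step's barrier moves by -2.7 kcal/mol: from 58.0 kcal/mol to 55.3 kcal/mol. Eight of ten of the 48 steps of its class computed alike show a move between -2.8 kcal/mol and -1.7 kcal/mol, with a median of -2.4 kcal/mol: this step lies inside that span. In eight of ten or more of these steps the class's median, added to the barrier at M06-2X/def2-TZVP, gave the barrier at ωB97M-V/def2-TZVP to within 0.7 kcal/mol: on a next step of the class computed alike allow for that much. On this step itself 58.0 kcal/mol with the median added gives 55.6 kcal/mol, 0.3 kcal/mol from the 55.3 kcal/mol at ωB97M-V/def2-TZVP: within that allowance.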